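On the board we have the difluoromethyl member, `FC(F)[C@@:5]12O[C@@H:2]([CH:8]=[CH:7]1)[C:4](C(F)(F)F)=[C:9]2C(F)(F)F>>FC(F)[c:5]1o[cH:2][c:4](C(F)(F)F)[c:9]1C(F)(F)F.[CH:7]#[CH:8]`. Let us read off the groups around the reacting atoms. C5 carries the difluoromethyl group, C2 carries a hydrogen, and the ring oxygen joins these two bridgehead carbons. C9 and C4 each carry a trifluoromethyl group, and C7 and C8 form a bare alkene bridge with one hydrogen on each carbon. The partner member, `COC(=O)C[C@@:5]12[CH:7]=[CH:8][C@@H:2](O1)[C:4](C(F)(F)F)=[C:9]2C(F)(F)F`, has the (methoxycarbonyl)methyl group on C5 and is otherwise the same molecule. The change sits directly on an atom that loses a bond.

C5-C7 breaks and C2-C8 breaks in the same step. C8-C7 rises to a triple bond. In the ring, C5-C9 rises to a double bond, C4-C2 rises to a double bond, and C9-C4 drops to a single bond. That gives us acetylene, `C#C`, and the furan `FC(F)c1occ(C(F)(F)F)c1C(F)(F)F`, here with the difluoromethyl group still in place.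

What should the swap of groups do to the barrier? The forecaster reasoned that both groups are attached through a saturated carbon. It expected their influence to be inductive and second-order. The forecaster reasoned that forming the furan should drive both members alike. It expected the two barriers to lie very close together. The forecaster expected any residual difference to favour the (methoxycarbonyl)methyl member marginally, because it thought that group the weaker acceptor.

What follows is electronic energy at ωB97M-V/def2-TZVP on geometries from B3LYP-D3(BJ)/def2-SVP in the gas phase wherever nothing else is named, with each barrier counted from the reactant at its lowest located minimum. The blind forecast that the two barriers would come out about the same does not hold: the barrier in electronic energy above the reactant at its lowest located minimum at ωB97M-V/def2-TZVP//B3LYP-D3(BJ)/def2-SVP in the gas phase for the difluoromethyl member, 42.2 kcal/mol, is higher than that for the (methoxycarbonyl)methyl member, 40.9 kcal/mol. Across the pair, the barrier in electronic energy above the reactant at its lowest located minimum at ωB97M-V/def2-TZVP//B3LYP-D3(BJ)/def2-SVP in the gas phase of the (methoxycarbonyl)methyl member lies 1.3 kcal/mol below that of the difluoromethyl member. The blind forecast of 0.7 kcal/mol for the gap between the two barriers in electronic energy above the reactant at its lowest located minimum at ωB97M-V/def2-TZVP//B3LYP-D3(BJ)/def2-SVP in the gas phase came out 0.6 kcal/mol too small.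

Now we look at each transition state in turn, starting from the atom that carries the change. By bond order is meant the Wiberg bond order in the IAO basis, by charge the IAO charge, at B3LYP-D3(BJ)/def2-SVP. The group stands on C5. The bonds to ask about are C5-C7 and then C2-C8. At the transition state of the difluoromethyl member, C2-C8 and C5-C7 are about equally far along, and at the transition state of the (methoxycarbonyl)methyl member, C5-C7 and C2-C8 are about equally far along. Side by side, the two members are about the same in the share of its change in bond order that C5-C7 has made, the share of its change in bond order that C2-C8 has made, the charge on C2, the charge on C8 and the charge on C7, all at the transition state. Along the path, the transition state is central in both members. At C5 itself, the charge on C5 at the transition state of the difluoromethyl member, 0.17 e, is more negative than that at the transition state of the (methoxycarbonyl)methyl member, 0.22 e.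

We go on to the end of the step, with the furan and acetylene apart. There, the reaction energy in electronic energy between the separate, relaxed molecules of the two sides at ωB97M-V/def2-TZVP//B3LYP-D3(BJ)/def2-SVP in the gas phase for the difluoromethyl member, 18.9 kcal/mol, is higher than that for the (methoxycarbonyl)methyl member, 15.6 kcal/mol. One last pair of barriers goes on the board: the barrier in electronic energy above the reactant at its lowest located minimum at B3LYP-D3(BJ)/def2-SVP in the gas phase for the difluoromethyl member, 37.0 kcal/mol, and that for the (methoxycarbonyl)methyl member, 36.2 kcal/mol, are about the same.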